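Ethyl, methyl and acetoxy groups sit on the three-carbon chain between the two reacting oxygens in `CC[C:3](=[O:9])/[C:7](OC(C)=O)=[C:2](/C)[O:1][SiH3:6]>>CC/[C:3]([O:9][SiH3:6])=[C:7](\OC(C)=O)[C:2](C)=[O:1]`.

As drawn, from left to right, this step is a 1,5-shift of a silyl group between the two oxygens of a silyl enol ether of a 1,3-dicarbonyl compound.

What is the reactant? In `CC[C:3](=[O:9])/[C:7](OC(C)=O)=[C:2](/C)[O:1][SiH3:6]`, O1 carries the silyl group, whose silicon, Si6, bears three hydrogens. O1 stands on C2, which also bears a methyl group and is doubly bonded to C7. C7 bears the acetoxy group through that group's single-bonded oxygen and is singly bonded to C3. C3 bears the ethyl group and is doubly bonded to O9, a ketone oxygen.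

Which bonds change on the way to the product `CC/[C:3]([O:9][SiH3:6])=[C:7](\OC(C)=O)[C:2](C)=[O:1]`? Si6 passes from O1 to O9: O9-Si6 forms and O1-Si6 breaks. C2-O1 rises to a double bond and C7-C2 drops to a single bond, giving a methyl ketone at C2. C3-C7 rises to a double bond and O9-C3 drops to a single bond, giving an enol ether carbon at C3, with the ethyl group and the silylated oxygen on it.

Every structure stays as optimised in the gas phase; a solvent model changes the energy alone; barriers are heights above the reactant at its lowest located minimum; barriers are told in electronic energy, at B3LYP-D3(BJ)/def2-SVP.

For this step the calculation gives a barrier of 4.2 kcal/mol in a conductor-like polarizable continuum model of acetonitrile and of 4.0 kcal/mol in the SMD (solvation model based on density) continuum model of acetonitrile; that makes a shift of -0.2 kcal/mol.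

Among the steps counted for the class, 171 in all, the median of the shifts is -0.2 kcal/mol, and -0.3 kcal/mol to -0.2 kcal/mol is the span of eight in ten; this step, itself counted, lies at the upper edge of that span.

For a further step that belongs to this class, to get the barrier in the SMD model of acetonitrile, take 0.2 kcal/mol off the one in the conductor-like model of acetonitrile; the margin that goes with the estimate is 0.1 kcal/mol, the span's greatest distance from the median; the margin tells how well the one model's barrier can stand in for the other's, nothing on either model's accuracy.

For the step at hand, 4.2 kcal/mol less 0.2 kcal/mol gives 4.0 kcal/mol, the very value computed in the SMD model of acetonitrile, to the tenth; without the 0.2 kcal/mol of the rule the gap is 0.2 kcal/mol.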